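Look at what sits on the reacting atoms before you think about any energy. The dipole is `FC(F)(F)[C:3]#[N+:5][O-:1]`: C3 carries a trifluoromethyl group, N5 has the formal positive charge, and O1 the negative one. The alkene partner is `CN(C)/[CH:6]=[CH:7]/C=O`: C6 bears the dimethylamino group, and C7 bears the aldehyde group. What has to happen? C3-C6 forms and O1-C7 forms. The product `CN(C)[C@@H]1C(C(F)(F)F)=NO[C@H]1C=O` is a ring of five atoms as drawn.

How high would you put the climb from the structures alone? A forecaster who saw only the structures tried. The forecaster reasoned that the amino group on C6 donates into the double bond, so that C6 should pair with C3, but here it mistook C6 for the nucleophilic end of the alkene, which is in fact C7. It thought that the trifluoromethyl group makes C3 the electrophilic end of the dipole. The forecaster mistook C7 for the electrophilic end of the alkene, which is in fact C6, and so judged that C7 should go to O1. This pairing was expected to bring the barrier under that of an unactivated alkene. For the reaction energy, the forecaster reasoned that two pi bonds are traded for two new sigma bonds, and that the conjugation of the alkene partner would be given up as a cost.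

Now you need a convention, and here it is: what follows is electronic energy at ωB97M-V/def2-TZVP on geometries from B3LYP-D3(BJ)/def2-SVP in the gas phase wherever nothing else is named, with each barrier counted from the separated molecules. For the five-atom transition state, with the aldehyde carbonyl group s-cis to the reacting double bond, the calculation gives a barrier of 16.5 kcal/mol in electronic energy above the separated molecules at ωB97M-V/def2-TZVP//B3LYP-D3(BJ)/def2-SVP in the gas phase. The blind forecast of 9.0 kcal/mol for the barrier in electronic energy above the separated molecules at ωB97M-V/def2-TZVP//B3LYP-D3(BJ)/def2-SVP in the gas phase was 7.5 kcal/mol too low. On the energy of the whole step, the blind forecast of -45.0 kcal/mol for the reaction energy in electronic energy between the separate, relaxed molecules of the two sides at ωB97M-V/def2-TZVP//B3LYP-D3(BJ)/def2-SVP in the gas phase was 4.0 kcal/mol too low.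

From where else can you count? The same saddle point also has a barrier of 22.0 kcal/mol in electronic energy above the complex of the two partners at ωB97M-V/def2-TZVP//B3LYP-D3(BJ)/def2-SVP in the gas phase. At the level of the geometries, counted from the complex of the two partners the barrier in electronic energy at B3LYP-D3(BJ)/def2-SVP in the gas phase is 8.0 kcal/mol higher than counted from the separated molecules. One caution: in a basis of this size each partner borrows the other's basis functions once the two are close, which lowers the complex and the transition state by a few kcal/mol against the separated molecules (basis-set superposition).

What do other levels make of the same structures? Side by side, keeping the structures of the saddle point and of the minima on both sides as B3LYP-D3(BJ)/def2-SVP gave them, the barrier in electronic energy above the separated molecules in the gas phase is 10.9 kcal/mol at B3LYP-D3(BJ)/def2-SVP, 20.0 kcal/mol at M06-2X/def2-TZVP, 16.2 kcal/mol at ωB97X-D/6-311+G(d,p) and 16.5 kcal/mol at ωB97M-V/def2-TZVP. As one shift, going from B3LYP-D3(BJ)/def2-SVP to M06-2X/def2-TZVP//B3LYP-D3(BJ)/def2-SVP, in electronic energy in the gas phase, raises the barrier, counted from the separated molecules, by 9.1 kcal/mol. As another, going from B3LYP-D3(BJ)/def2-SVP to ωB97X-D/6-311+G(d,p)//B3LYP-D3(BJ)/def2-SVP, in electronic energy in the gas phase, raises the barrier, counted from the separated molecules, by 5.3 kcal/mol.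

And a surrounding medium? For one model of acetonitrile, going from the gas phase to a conductor-like polarizable continuum model of acetonitrile at B3LYP-D3(BJ)/def2-SVP, in electronic energy, raises the barrier, counted from the separated molecules, by 3.2 kcal/mol. For the other model, going from the gas phase to the SMD (solvation model based on density) continuum model of acetonitrile at B3LYP-D3(BJ)/def2-SVP, in electronic energy, raises the barrier, counted from the separated molecules, by 2.8 kcal/mol. Turning to toluene, going from the gas phase to a conductor-like polarizable continuum model of toluene at B3LYP-D3(BJ)/def2-SVP, in electronic energy, raises the barrier, counted from the separated molecules, by 1.7 kcal/mol. Finally, going from the gas phase to the SMD (solvation model based on density) continuum model of toluene at B3LYP-D3(BJ)/def2-SVP, in electronic energy, raises the barrier, counted from the separated molecules, by 2.4 kcal/mol.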